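The reactant `C[C:7]1=[C:4](O)C[NH:8][C:9](=O)C1` is a six-membered ring. C7 bears a methyl group and is joined by a double bond to C4, which bears a hydroxyl group. From C4 a methylene group leads to the nitrogen N8, which carries one hydrogen and is bonded to the carbonyl carbon C9. A second methylene group links C9 back to C7. In the product `C[C:7]1([C:4]2(O)C[NH:8]2)C[C:9]1=O` the six-membered ring is gone and two three-membered rings stand in its place. One holds C7, C9 and the methylene group between them, and it keeps the carbonyl oxygen on C9. The other holds C4, N8 and their shared methylene group, with the hydroxyl group still on C4. To get there, C9-C7 forms, N8-C4 forms, and N8-C9 breaks, while C4-C7 drops to a single bond that joins the two small rings. The four reacting atoms C7, C4, N8 and C9 make up a four-membered ring at the transition state.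

From the structures alone the forecaster reasoned that two small rings bought at the price of the amide linkage should make the step costly in energy. It reasoned that the transition state should therefore be late. The forecaster pictured C7 attacking C9 as the opening event, and it thought that C4 would take on cationic character next to its oxygen. The forecaster argued that C9 would then expel N8, and that the freed nitrogen would only afterwards close onto C4. It concluded that N8-C9 would change before N8-C4, and that the path would run in two stages. The forecaster judged that the methyl group could offset none of this cost, so a high barrier was expected.

Two conventions are needed for following the path. On the energies, what follows is electronic energy at B3LYP-D3(BJ)/def2-SVP in the gas phase wherever nothing else is named, with each barrier counted from the minimum at the reactant end of the path. On the bonds, by bond order is meant the Wiberg bond order in the IAO basis.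

The place to look is the top of the profile, where all three changing contacts of the four-membered ring can be read side by side: at 63% of the stretch of the path in which the bonds change the electronic energy at B3LYP-D3(BJ)/def2-SVP in the gas phase is 101.3 kcal/mol above the minimum at the reactant end of the path, with C9-C7 at 1.59 Å (bond order 0.72), N8-C4 at 1.95 Å (0.46), N8-C9 at 2.07 Å (0.35). This point is the saddle point itself, and the calculation gives a 101.3 kcal/mol barrier in electronic energy above the minimum at the reactant end of the path at B3LYP-D3(BJ)/def2-SVP in the gas phase. A single-point energy on the same geometry gives a 100.6 kcal/mol barrier in electronic energy above the minimum at the reactant end of the path at ωB97M-V/def2-TZVP//B3LYP-D3(BJ)/def2-SVP in the gas phase. On the height of the barrier, the blind forecast of 66.0 kcal/mol for the barrier in electronic energy above the minimum at the reactant end of the path at B3LYP-D3(BJ)/def2-SVP in the gas phase came out 35.3 kcal/mol too low. On the position of the saddle point, the blind forecast that the transition state would be late holds: judged by how far the bond changes have come, the transition state is late.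

How do the two new bonds compare there? In the calculation, C9-C7 is further along than N8-C4 at the transition state. On the sequence of the two bonds at nitrogen, the blind forecast that N8-C9 would change before N8-C4 along the path has the numbers leaning in its favour: the bond orders at the saddle point put the breaking of N8-C9 ahead of the forming of N8-C4, though the lead is not large enough on every measure for a firm call. On the shape of the path, the forecast that the path would run in two stages does not hold: the path runs in one stage.

What remains to look at is the product end of the stretch, where the two three-membered rings and the distance between nitrogen and the carbonyl carbon can be inspected: at 99% of the stretch of the path in which the bonds change the electronic energy at B3LYP-D3(BJ)/def2-SVP in the gas phase is 82.0 kcal/mol above the minimum at the reactant end of the path, with C9-C7 at 1.49 Å (bond order 0.89), N8-C4 at 1.51 Å (0.89), N8-C9 at 2.35 Å (0.07).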